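Look at the drawing, `C/[N+:7]([CH2-:1])=[CH:2]/C.CC(C)[C:4]#[CH:5]>>CC(C)[C:4]1=[CH:5][CH2:1][N:7](C)[C@H:2]1C`, and find the bonds you have to make and break. Two bonds form here: C2-C4 is one new bond, C1-C5 is the other. Nothing in the drawing has to break outright. Two further bonds change their drawn order. C2-N7 drops to a single bond. C4-C5 goes from a triple bond to a double bond.

The step drawn here, read from left to right, is a 1,3-dipolar cycloaddition of an azomethine ylide to an alkyne.

Now read the partners atom by atom. In the left-hand partner, `C/[N+:7]([CH2-:1])=[CH:2]/C`, C1 is a methylene end with a formal negative charge. N7 carries the formal positive charge and a methyl group. C2 is joined to N7 by the double bond and carries a methyl group of its own. In the right-hand partner, `CC(C)[C:4]#[CH:5]`, C4 carries the isopropyl group and C5 is the terminal carbon with its hydrogen. You can see, then, that C2 has to join the substituted carbon of the triple bond and C1 the terminal one. The product, `CC(C)[C:4]1=[CH:5][CH2:1][N:7](C)[C@H:2]1C`, is a ring of five atoms running N7, C2, C4, C5, C1 and back to N7, with the double bond between C4 and C5, and the two formal charges are gone.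

You need two conventions for the numbers that come next. Unless something else is named, an energy here is an electronic energy at B3LYP-D3(BJ)/def2-SVP in the gas phase and a barrier is counted from the complex of the two partners. Bond orders are Wiberg bond orders in the IAO basis.

Let's walk the path. Look at the pairs C2-C4 and C1-C5: the point at 3% of the stretch of the path in which the bonds change has an electronic energy at B3LYP-D3(BJ)/def2-SVP in the gas phase of 3.0 kcal/mol above the complex of the two partners, with 2.78 Å for C2-C4 (bond order 0.07), 2.78 Å for C1-C5 (0.08).

Where does the transition state lie? The transition state comes at 28% of the stretch of the path in which the bonds change.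

How high is it? The calculation gives a 5.6 kcal/mol barrier above the complex of the two partners, in electronic energy at B3LYP-D3(BJ)/def2-SVP in the gas phase. Beside it stands a 7.1 kcal/mol barrier above the complex of the two partners, in electronic energy at ωB97M-V/def2-TZVP//B3LYP-D3(BJ)/def2-SVP in the gas phase.

How far have the bond changes come at that saddle point? Judged by how far the bond changes have come at the transition state, 21% on average (under 40% early, over 60% late), the transition state is early; the per cent of the stretch says where it lies on the way, which is another measure.

Which of the two new bonds has come further there, C1-C5 or C2-C4? C1-C5 and C2-C4 are about equally far along at the transition state.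

And along the whole stretch, do they change together or one after the other? Along the path C1-C5 and C2-C4 change together. Now take each new bond by itself. C1-C5 reaches half of its change at 49% of the stretch of the path in which the bonds change, and C2-C4 reaches half of its change at 51% of that stretch. The path has a single stage.

Return to C2-C4 and C1-C5 for one more look: the point at 99% of the stretch of the path in which the bonds change has an electronic energy at B3LYP-D3(BJ)/def2-SVP in the gas phase of 59.9 kcal/mol below the complex of the two partners, with 1.62 Å for C2-C4 (bond order 0.93), 1.59 Å for C1-C5 (0.98).

The point at 99% of that stretch is not the path's end: its energy stands 17.6 kcal/mol above the minimum at the product end of the path. The step has a -77.5 kcal/mol reaction energy between the minima at the two ends of the path, in electronic energy at B3LYP-D3(BJ)/def2-SVP in the gas phase.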